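How high is the barrier of the step `C[CH:7]=[C:9]=O.CC(C)[C:2](C)=[C:5]=O>>CC(C)[C@:2]1(C)[C:9](=O)[C@@H:7](C)[C:5]1=O`, and what does that figure depend on?

C7 carries a methyl group and a hydrogen, and C9 beside it is the carbonyl carbon of that ketene. C2 carries a methyl group and an isopropyl group, and C5 beside it is the carbonyl carbon of the other ketene. C7-C5 and C9-C2 form, while C7-C9 and C2-C5 each drop to a single bond. The product holds a four-membered ring with its two carbonyl groups across from each other.

The step drawn here, read from left to right, is a [2+2] cycloaddition of two ketenes to a cyclobutane-1,3-dione.

The forecaster reasoned that the alkyl groups should stabilise both ketenes and that the groups on C2 should hinder the closing of C9-C2. It reasoned that the cost of the new ring should add to this and keep the barrier up. The forecaster argued that the two new bonds should leave the step clearly downhill, and that the ring and the substitution at C2 should make it less so than the unsubstituted case.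

Barriers are counted from the separated molecules; unless something else is named they are given in electronic energy, in the gas phase, at ωB97M-V/def2-TZVP//B3LYP-D3(BJ)/def2-SVP. The calculation gives a barrier in electronic energy above the separated molecules at ωB97M-V/def2-TZVP//B3LYP-D3(BJ)/def2-SVP in the gas phase that comes to 22.0 kcal/mol. The blind forecast of 29.0 kcal/mol for the barrier in electronic energy above the separated molecules at ωB97M-V/def2-TZVP//B3LYP-D3(BJ)/def2-SVP in the gas phase was 7.0 kcal/mol too high.

The other kinds of energy now follow, starting from that electronic value. Next stands a barrier in electronic energy with zero-point energy above the separated molecules at ωB97M-V/def2-TZVP//B3LYP-D3(BJ)/def2-SVP in the gas phase that comes to 23.6 kcal/mol. The enthalpy of activation is the enthalpy difference between the saddle point and the starting point: the electronic difference plus the zero-point and thermal energies and the pressure-volume term. The step then shows a barrier in enthalpy above the separated molecules at ωB97M-V/def2-TZVP//B3LYP-D3(BJ)/def2-SVP in the gas phase that comes to 22.6 kcal/mol. After that comes a barrier in free energy (harmonic, 1 atm) above the separated molecules at ωB97M-V/def2-TZVP//B3LYP-D3(BJ)/def2-SVP in the gas phase that comes to 37.1 kcal/mol. The treatment of the low modes is the next choice, and it leads to a barrier in free energy (low modes after Grimme, 1 atm) above the separated molecules at ωB97M-V/def2-TZVP//B3LYP-D3(BJ)/def2-SVP in the gas phase that comes to 37.3 kcal/mol. The standard state is the last choice, with a barrier in free energy (harmonic, 1 M) above the separated molecules at ωB97M-V/def2-TZVP//B3LYP-D3(BJ)/def2-SVP in the gas phase that comes to 35.3 kcal/mol, beside a barrier in free energy (low modes after Grimme, 1 M) above the separated molecules at ωB97M-V/def2-TZVP//B3LYP-D3(BJ)/def2-SVP in the gas phase that comes to 35.4 kcal/mol.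

So far the zero has been the separated pair. A second place to start the count lies at the reactant end of the path. From there the calculation reports a barrier in electronic energy above the complex of the two partners at ωB97M-V/def2-TZVP//B3LYP-D3(BJ)/def2-SVP in the gas phase that comes to 25.2 kcal/mol. The same saddle point also stands at a barrier in free energy (harmonic, 1 M) above the complex of the two partners at ωB97M-V/def2-TZVP//B3LYP-D3(BJ)/def2-SVP in the gas phase that comes to 29.7 kcal/mol. The distance between the two zeros can also be stated directly. Counted from the complex of the two partners the barrier in electronic energy at B3LYP-D3(BJ)/def2-SVP in the gas phase is 5.6 kcal/mol higher than counted from the separated molecules. One caution: in a basis of this size each partner borrows the other's basis functions once the two are close, which lowers the complex and the transition state by a few kcal/mol against the separated molecules (basis-set superposition).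

There remains the end of the path. The step comes out with a reaction energy of -28.6 kcal/mol in electronic energy between the minima at the two ends of the path at ωB97M-V/def2-TZVP//B3LYP-D3(BJ)/def2-SVP in the gas phase. A second figure for this pair of end points is a reaction energy of -26.6 kcal/mol in electronic energy between the minima at the two ends of the path at B3LYP-D3(BJ)/def2-SVP in the gas phase. The third figure is a reaction energy of -31.9 kcal/mol in electronic energy between the separate, relaxed molecules of the two sides at ωB97M-V/def2-TZVP//B3LYP-D3(BJ)/def2-SVP in the gas phase. The blind forecast of -17.0 kcal/mol for the reaction energy in electronic energy between the separate, relaxed molecules of the two sides at ωB97M-V/def2-TZVP//B3LYP-D3(BJ)/def2-SVP in the gas phase was 14.9 kcal/mol too high.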